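Begin with the ring of five reacting atoms at the saddle point of this step, `Br[C:2]#[N+:1][O-:6].CO[C:3]1=[CH:9]CCC1=O>>CO[C@:3]12C(=O)CC[C@H:9]1[O:6][N:1]=[C:2]2Br`: C2, N1 and O6 come from one molecule, C3 and C9 from the other.

What do you have on the left? One molecule is `[O-:6][N+:1]#[C:2]Br`, a nitrile oxide that carries a bromine on its carbon. Read it along the chain: bromine, then C2, then N1, then O6. A triple bond joins C2 and N1, N1 bears a formal positive charge and O6 a formal negative one. The other molecule is `CO[C:3]1=[CH:9]CCC1=O`, a carbon ring of five atoms with a ketone group in it. The double bond of that ring runs between C3 and C9. C3 carries a methoxy group and stands next to the ketone carbon, while C9 carries one hydrogen and leads on to the two methylene groups of the ring.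

Now look at the right-hand side, `CO[C@:3]12C(=O)CC[C@H:9]1[O:6][N:1]=[C:2]2Br`. Which end goes where? C2 meets C3, the carbon with the methoxy group, and O6 meets C9, the carbon with the hydrogen. So C2-C3 forms, O6-C9 forms, and a new ring closes. What happens to the multiple bonds? C2-N1 drops to a double bond, and C3-C9 drops to a single bond. O6-N1 is drawn as a single bond on both sides. Does anything leave? Nothing does: the bromine stays on C2, the methoxy group stays on C3, and the formal charges are gone from the drawing. The product has two five-membered rings that share C3 and C9, and the new one runs through O6, N1, C2, C3 and C9.

How high is the barrier to all this?

Energies are electronic, at B3LYP-D3(BJ)/def2-SVP; the barrier is counted from the complex of the two partners; each number in a solvent rests on single points at the gas-phase geometries and is set against the gas phase; 0.5 kcal/mol or less counts as about the same. For the step as drawn, the calculation finds a barrier of 15.3 kcal/mol in the gas phase. In acetonitrile the conductor-like model lowers the barrier by 0.1 kcal/mol and SMD lowers it by 0.9 kcal/mol: the first counts as about the same as in the gas phase. In toluene the conductor-like model leaves the barrier unchanged to the tenth of a kcal/mol and SMD lowers it by 0.1 kcal/mol: both count as about the same as in the gas phase. Acetonitrile and toluene leave the barrier about where the other does, 0.1 kcal/mol apart, both in the conductor-like model. The charges are IAO charges. The labelled atoms are C2, N1 and O6 of the nitrile oxide and C3 and C9 of the ring double bond, and at them C2-C3 and O6-C9 form, C2-N1 drops to a double bond and C3-C9 drops to a single bond. The labelled atoms bear 0.30 e less charge, whatever its sign, at the transition state than at the reactant end of the path. Take 100 steps computed alike whose labelled atoms bear over 0.10 e less charge, signs aside, at the transition state: acetonitrile in the conductor-like model lowers the barrier in 31 of them, leaves it about the same in 36 and raises it in 33; this step is among the 36 with about the same barrier; in SMD acetonitrile lowers this step's barrier.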